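Which bonds have to be made and broken when `C[CH2:1][OH:9].COC(=O)C[N:3]=[CH2:5]>>C[CH:1]=[O:9].COC(=O)C[NH:3][CH3:5]` is read from left to right?

Two bonds break, H1-C1 and O9-H9, and two form, H1-C5 and H9-N3. As drawn, from left to right, this step is an uncatalysed transfer of two hydrogens from an alcohol to an imine. The alcohol is ethanol, `C[CH2:1][OH:9]`: C1 bears a methyl group, O9, H1 and one further hydrogen, and O9 bears H9. The imine is `[CH2:5]=[N:3]CC(=O)OC`: C5 is a methylene end, double-bonded to N3, and the other neighbour of N3 is a methylene carbon that leads on to a methyl ester group. On the alcohol side, C1-O9 rises to a double bond, and the product is acetaldehyde, `C[CH:1]=[O:9]`, in which C1 bears the methyl group and one hydrogen. On the imine side, C5-N3 drops to a single bond. The product there is `[CH3:5][NH:3]CC(=O)OC`: C5 has become a methyl group on N3, with the former H1 as its third hydrogen, and N3 carries the former H9 beside its methylene neighbour.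

The structures are the gas-phase ones throughout, and a solvent model is laid on them in single-point calculations; as its zero a barrier has the separated molecules; the barriers told here are electronic energies, all at B3LYP-D3(BJ)/def2-SVP. This step's barrier stands at 14.1 kcal/mol in the gas phase and at 17.0 kcal/mol in a conductor-like polarizable continuum model of acetonitrile: the change of medium shifts the barrier by +2.9 kcal/mol. Across the 167 steps counted in this class, a median shift of +1.3 kcal/mol is found, and a span of +0.6 kcal/mol to +1.9 kcal/mol for eight of ten; this step is one of the counted; it lies above that span. When a further step of the class is taken up, the barrier in the conductor-like model of acetonitrile is estimated as the one in the gas phase plus 1.3 kcal/mol, plus or minus 0.7 kcal/mol (so far does the span reach from its median); what the margin covers is the shift's spread among the counted steps, not a model's error; with 0.7 kcal/mol of margin on 1.3 kcal/mol, eight cases of ten share the sign of the shift, while its size runs from +0.6 kcal/mol to +1.9 kcal/mol. This step's barrier by the rule is 14.1 kcal/mol plus 1.3 kcal/mol, which is 15.4 kcal/mol; in the conductor-like model of acetonitrile the calculation finds 17.0 kcal/mol, and that leaves 1.6 kcal/mol, outside the margin; had nothing been added, 2.9 kcal/mol would lie between the two. On the same geometries the more reliable ωB97M-V/def2-TZVP gives this step a gas-phase barrier of 25.9 kcal/mol.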